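`C=[C:7]([C:1](C)=O)/[C:5](N)=[N:6]/C`

Before any number is trusted, ask what has to happen. The bond C1-N6 forms and the bond C1-C7 breaks: the acetyl carbon C1 leaves the carbon C7 and arrives at the imine nitrogen N6. The labelled reaction is `C=[C:7]([C:1](C)=O)/[C:5](N)=[N:6]/C>>C=[C:7]=[C:5](N)[N:6](C)[C:1](C)=O`. In the reactant `C=[C:7]([C:1](C)=O)/[C:5](N)=[N:6]/C`, C7 carries a methylene end, the acetyl group and the amidine carbon C5. In the product `C=[C:7]=[C:5](N)[N:6](C)[C:1](C)=O`, C1 is joined to N6, which also holds its methyl group. As drawn, C5-N6 drops to a single bond and C5-C7 rises to a double bond. C7 then holds two double bonds, one to the methylene end and one to C5.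

What does the saddle point look like? C1, C7, C5 and N6 are the reacting atoms, and at the transition state they form a ring of four atoms. The saddle point and the minima on both sides of it were optimised at B3LYP-D3(BJ)/def2-SVP in the gas phase. Every other level named below is a single point on those structures.

A sceptic wants the conventions settled before accepting an energy. Here they are: energies are given in electronic energy at B3LYP-D3(BJ)/def2-SVP in the gas phase, unless something else is named, and a barrier is counted from the minimum at the reactant end of the path.

Now the open questions. How high is the barrier for this acetyl shift? What does the number do when the level is exchanged while the structures are kept? What does the reaction cost from one minimum to the other?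

Take the shifts before the barriers, beginning with the level that keeps the basis set of the optimisation. In the calculation, going from B3LYP-D3(BJ)/def2-SVP to B3LYP/def2-SVP//B3LYP-D3(BJ)/def2-SVP, in electronic energy in the gas phase, moves the barrier, counted from the minimum at the reactant end of the path, by 0.3 kcal/mol, which counts as about the same. What of the two levels with the other basis set? For one of them, going from B3LYP-D3(BJ)/def2-SVP to M06-2X/def2-TZVP//B3LYP-D3(BJ)/def2-SVP, in electronic energy in the gas phase, raises the barrier, counted from the minimum at the reactant end of the path, by 3.2 kcal/mol. For the remaining level, going from B3LYP-D3(BJ)/def2-SVP to ωB97M-V/def2-TZVP//B3LYP-D3(BJ)/def2-SVP, in electronic energy in the gas phase, raises the barrier, counted from the minimum at the reactant end of the path, by 2.8 kcal/mol.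

Which barriers stand behind these shifts? In the same order of levels, keeping the structures of the saddle point and of the minima on both sides as B3LYP-D3(BJ)/def2-SVP gave them, the barrier in electronic energy above the minimum at the reactant end of the path in the gas phase is 42.2 kcal/mol at B3LYP-D3(BJ)/def2-SVP, 42.0 kcal/mol at B3LYP/def2-SVP, 45.5 kcal/mol at M06-2X/def2-TZVP and 45.1 kcal/mol at ωB97M-V/def2-TZVP.

The cost between the two minima is still unanswered. The optimised structures yield a reaction energy in electronic energy between the minima at the two ends of the path at B3LYP-D3(BJ)/def2-SVP in the gas phase that comes to 12.7 kcal/mol. The single point that keeps the basis set has a reaction energy in electronic energy between the minima at the two ends of the path at B3LYP/def2-SVP//B3LYP-D3(BJ)/def2-SVP in the gas phase that comes to 12.6 kcal/mol. Next comes a reaction energy in electronic energy between the minima at the two ends of the path at M06-2X/def2-TZVP//B3LYP-D3(BJ)/def2-SVP in the gas phase that comes to 12.5 kcal/mol. The list closes with a reaction energy in electronic energy between the minima at the two ends of the path at ωB97M-V/def2-TZVP//B3LYP-D3(BJ)/def2-SVP in the gas phase that comes to 14.1 kcal/mol.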